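The reactant `[H]/N=[C:7](/N)[O:2]/[C:4](N)=[NH+:9]\[CH2-:6]` is an open chain. At one end stands C6, a methylene carbon drawn with a negative formal charge. It is bonded to N9, which carries one hydrogen and a positive formal charge and is drawn with a double bond to C4. C4 bears an amino group and the oxygen O2. O2 is the bridge of the molecule: on its other side it holds C7, a carbon that also carries an amino group and an imino group. Counted along the chain, C6, N9, C4, O2 and C7 are five atoms in a row, with C6 and C7 as the two ends.

The product `[H]/N=[C:7](/N)[CH2:6][NH:9][C:4](N)=[O:2]` holds the same atoms in another order of connection. C7, still with its amino and imino groups, is now attached to C6, and O2 is bonded to C4 alone. The formal charges on C6 and N9 are gone. Reading the two drawings against each other gives the changes. C6-C7 forms. C7-O2 breaks. C4-O2 rises to a double bond, and N9-C4 drops to a single bond. In short, the carbon C7 with its two nitrogen groups moves from the oxygen to the methylene carbon, and the reacting atoms form a ring of five atoms at the transition state.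

Three things are open. How high is the barrier of this shift? Where on the way does the transition state lie? How does the making of the new carbon-carbon bond stand against the breaking of the carbon-oxygen bond along the way?

Two conventions are needed. For the energies, the level is B3LYP-D3(BJ)/def2-SVP in the gas phase and the energies are given in electronic energy, unless something else is named; a barrier is counted from the minimum at the reactant end of the path. For the bonds, by bond order is meant the Wiberg bond order in the IAO basis, by charge the IAO charge.

The place to look at near the reactant end is the gap between the two chain ends and the bond that still ties C7 to the oxygen: at 2% of the stretch of the path in which the bonds change the electronic energy at B3LYP-D3(BJ)/def2-SVP in the gas phase is 11.7 kcal/mol above the minimum at the reactant end of the path, with C6-C7 at 2.69 Å (bond order 0.06), C7-O2 at 1.45 Å (0.84).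

The next thing to locate is the top of the profile. According to the calculation, the transition state lies at 14% of the stretch of the path in which the bonds change. Judged by how far the bond changes have come, the transition state is early. For the height, the calculation gives a barrier of 13.0 kcal/mol in electronic energy above the minimum at the reactant end of the path at B3LYP-D3(BJ)/def2-SVP in the gas phase. On the same geometries a second method gives a barrier of 9.4 kcal/mol in electronic energy above the minimum at the reactant end of the path at ωB97M-V/def2-TZVP//B3LYP-D3(BJ)/def2-SVP in the gas phase.

Beyond the top, the question is how each of the two bonds at C7 proceeds. For the bond that is made, the calculation finds that C6-C7 reaches half of its change at 42% of the stretch of the path in which the bonds change. For the bond that is given up, C7-O2 reaches half of its change at 48% of that stretch. As to the course of the whole, the path runs in one stage.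

What remains is the product end, where the same two distances at C7 are to be read again, along with the energy: at 98% of the stretch of the path in which the bonds change the electronic energy at B3LYP-D3(BJ)/def2-SVP in the gas phase is -44.0 kcal/mol above the minimum at the reactant end of the path, with C6-C7 at 1.61 Å (bond order 0.93), C7-O2 at 2.16 Å (0.07).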